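`CC(=O)O[C@H:6]1[S:2][CH:5]=[C:7]1C>>CC(=O)O/[CH:6]=[C:7](\C)[CH:5]=[S:2]`

`CC(C)O[C@@H:6]1[C:7](C)=[CH:5][S:2]1>>CC(C)O/[CH:6]=[C:7](\C)[CH:5]=[S:2]`

The two reactions shown share their class: either one, taken from left to right as drawn, is a four-electron ring opening of a 2H-thiete.

The acetoxy member and the isopropoxy member share one reacting core. On the left-hand side of each stands a four-membered ring of one sulfur atom and three carbon atoms. In this ring S2 is bonded to C5 and C6, C7 is bonded to C5 and C6, and the link between C5 and C7 is a double bond. On the right-hand side of each stands an open chain with the atoms in the sequence S2, C5, C7, C6. The S2-C6 bond breaks. S2-C5 rises to a double bond, C7-C6 rises to a double bond, and C5-C7 drops to a single bond. The one group that is changed is bound through its oxygen atom to C6: acetoxy in the acetoxy member, isopropoxy in the isopropoxy member. On the left-hand side it sits on C6, an end of the S2-C6 bond; on the right-hand side it sits on C6, an end of the C7-C6 double bond.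

The structures of reactants and products were optimised once, at B3LYP-D3(BJ)/def2-SVP, and their harmonic frequencies come from that level too; only the kind of energy changes; level and medium stay B3LYP-D3(BJ)/def2-SVP and the gas phase; which member has the lower, that is the more negative, reaction energy is said only for differences above 1.0 kcal/mol; a reaction energy is, for both members, the difference between the reactant and the product, each at its lowest located minimum, left-hand side subtracted from right-hand side; in the free energies the temperature is 298.15 K and each molecule is an ideal gas at 1 atm. The reaction energies in electronic energy are -13.4 kcal/mol (the acetoxy member) and -15.8 kcal/mol (the isopropoxy member); the isopropoxy member's reaction energy is the lower of the two, by 2.4 kcal/mol. The acetoxy member has a reaction energy of -13.6 kcal/mol in free energy, the isopropoxy member one of -16.5 kcal/mol: the isopropoxy member is lower in reaction energy by 2.9 kcal/mol. Subtracting the acetoxy member's reaction energy from the isopropoxy member's gives the energy of a formal exchange: the isopropoxy member's reaction forwards, the acetoxy member's backwards. The shifts from electronic energy to free energy are -0.2 kcal/mol (the acetoxy member) and -0.7 kcal/mol (the isopropoxy member): the difference goes from -2.4 kcal/mol to -2.9 kcal/mol, a change of 0.5 kcal/mol. From 31 reactions of this class 35 pairs were formed and counted: by size, reaction energies shift by 0.4 kcal/mol in the median and differences change by 0.3 kcal/mol; eight in ten differences change by no more than 0.7 kcal/mol; a lower member is named in electronic energy in 26 pairs; in free energy that member stays lower in 26, gives way in none, and the call is too close in none; this pair was itself counted. If the pair is a new one of this class, take the difference as it stands in electronic energy and use that value in free energy: eight pairs out of ten stay within 0.7 kcal/mol; in 26 of the 26 ranked pairs the lower member stays the same; single reaction energies are shifted more, but less than twice as much: 0.4 kcal/mol against 0.3 kcal/mol in the median; the 0.7 kcal/mol reflects how the differences scatter, not how accurate the harmonic treatment is. Carried over unchanged, this pair's difference would be off by 0.5 kcal/mol, within the 0.7 kcal/mol allowed; in electronic energy as in free energy, the lower reaction energy belongs to the isopropoxy member.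

How often such an estimate holds was counted on some computed cases of the class; for further cases it may hold less often.

The electronic reaction energies are better taken from ωB97M-V/def2-TZVP, which on the same geometries gives -6.0 kcal/mol for the acetoxy member and -9.6 kcal/mol for the isopropoxy member.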